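`COc1ccccc1[C:4]1=[CH:8][CH2:3][O:2][S@@:9](=O)[CH2:1]1>>COc1ccccc1[C:4]([CH:8]=[CH2:3])=[CH2:1].O=[S:9]=[O:2]`

`O=[S@@:9]1[CH2:1][CH:4]=[CH:8][CH2:3][O:2]1>>O=[S:9]=[O:2].[CH2:1]=[CH:4][CH:8]=[CH2:3]`

One class holds both reactions shown: taken from left to right as drawn, either one is a retro-hetero-Diels-Alder loss of sulfur dioxide from a sultine to a diene.

One substituent separates the two structures: C4 carries a 2-methoxyphenyl group in the 2-methoxyphenyl member and a hydrogen atom in the hydrogen member. The left-hand side of each reaction is a single molecule, a six-membered ring of C1, C4, C8, C3, O2 and S9, with a double bond between C4 and C8 and a further oxygen on S9 outside the ring. The right-hand side of each is two molecules: an open-chain diene built from C1, C4, C8 and C3, and sulfur dioxide, which holds S9 and O2. In the hydrogen member the diene is butadiene; in the 2-methoxyphenyl member it bears the aryl ring on C4.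

The bond changes are the same in both members. C1-S9 breaks and C3-O2 breaks, and the ring is open at two places. C1-C4 rises to a double bond, C8-C3 rises to a double bond and O2-S9 rises to a double bond, while C4-C8 drops to a single bond.

The changed group stands on C4 on both sides, directly on an atom whose bonds change: C4 is an end of both C1-C4 and C4-C8. On the right-hand side C4 is an inner carbon of the diene. C4 is next to C1, an end of the breaking C1-S9, and two bonds from C3, an end of the breaking C3-O2. The methoxy group of the aryl ring sits further off, on the ring carbon beside the one bonded to C4.

Lower means more negative or less positive, and a lower member is named only where the two differ by more than 1.0 kcal/mol; the four reaction energies are computed at B3LYP-D3(BJ)/def2-SVP for the gas phase; the four numbers rest on the structures optimised at B3LYP-D3(BJ)/def2-SVP, on which the harmonic frequencies are computed at the same level; for both members the reaction energy is taken between the separate, relaxed molecules of the two sides, right-hand side less left-hand side; each free energy is that of ideal gases at 1 atm and 298.15 K; two product molecules have more free motion than the one reactant had, and only the free energy counts that gain of entropy.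

In electronic energy the 2-methoxyphenyl member shows a reaction energy of 17.7 kcal/mol, the hydrogen member one of 14.4 kcal/mol: a difference of 3.3 kcal/mol, and the hydrogen member lies lower.

In free energy, 1.1 kcal/mol is computed as the reaction energy of the 2-methoxyphenyl member, -1.6 kcal/mol as that of the hydrogen member; the hydrogen member's reaction energy is the lower of the two, by 2.7 kcal/mol.

On paper, the hydrogen member's reaction forwards and the 2-methoxyphenyl member's backwards add up to an exchange, whose energy is the hydrogen member's reaction energy less the 2-methoxyphenyl member's.

The shifts from electronic energy to free energy are -16.6 kcal/mol (the 2-methoxyphenyl member) and -16.0 kcal/mol (the hydrogen member); the difference reads -3.3 kcal/mol in electronic energy and -2.7 kcal/mol in free energy and so changes by 0.6 kcal/mol.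

For this class the count runs over 240 pairs, which draw on 221 reactions: one reaction energy shifts by 16.3 kcal/mol and a pair's difference by 0.4 kcal/mol (median sizes); in eight pairs out of ten the difference changes by 0.7 kcal/mol at most; ranking is possible in electronic energy for 132 pairs: in free energy the ranking comes out the same in 121, opposite in none, too close to call in 11; that count includes this pair.

For a pair of the class that was not counted, take the difference in free energy to be its value in electronic energy: within 0.7 kcal/mol of that value eight times out of ten; the ranking is kept in 121 of 132 ranked pairs; for a single reaction energy the median shift is 16.3 kcal/mol, two times the difference's 0.4 kcal/mol or more; the accuracy of the harmonic treatment is not what these counts test.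

In this pair the difference changes by 0.6 kcal/mol, within the rule's 0.7 kcal/mol; the hydrogen member stays the lower member, in electronic energy and in free energy.

How often such an estimate holds was counted on some computed cases of the class; for further cases it may hold less often.

A basis as small as def2-SVP describes oxidised sulfur poorly. On the same geometries the more reliable ωB97M-V/def2-TZVP gives electronic reaction energies of +11.1 kcal/mol for the 2-methoxyphenyl member and +8.8 kcal/mol for the hydrogen member. In free energy that makes -5.5 kcal/mol for the 2-methoxyphenyl member, which is downhill, not uphill.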